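In `C/[N+:2]([O-:5])=[CH:8]/C1CC1.CS[C:7]#[C:9]C>>CS[C:7]1=[C:9](C)[C@@H:8](C2CC2)[N:2](C)[O:5]1`, a methyl group sits on N2 of the nitrone and a cyclopropyl group on C8, while O5 carries the formal negative charge and N2 the formal positive charge. On the alkyne, C7 bears a methylthio group and C9 a methyl group. As drawn, from left to right, this step is a 1,3-dipolar cycloaddition of a nitrone to an alkyne. The bonds C8-C9 and O5-C7 form, and C8-N2 drops to a single bond. The product is a five-membered ring that keeps a carbon-carbon double bond.

The forecaster reasoned that the methylthio group would make the alkyne electron rich. It expected the alkyne to supply the filled orbital and the nitrone the empty one. The forecaster thought the alkyne less activated than one carrying acceptors. The forecaster judged that both partners would still need the usual distortion, with the alkyne bending noticeably. A barrier slightly below that of a plain alkyl alkyne was expected from the donor sulfur. For the energy of the whole step, the forecaster reasoned that two new sigma bonds would replace two pi bonds. The second pi bond of the alkyne should be a weak one. The forecaster concluded that the step should run downhill to a stable ring.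

How high is the barrier? What follows is electronic energy at ωB97M-V/def2-TZVP on geometries from B3LYP-D3(BJ)/def2-SVP in the gas phase, with each barrier counted from the separated molecules, wherever nothing else is named. The calculation gives a 14.9 kcal/mol barrier at ωB97M-V/def2-TZVP//B3LYP-D3(BJ)/def2-SVP in the gas phase, in electronic energy, above the separated molecules. On this climb: the blind forecast of 17.0 kcal/mol for the barrier in electronic energy above the separated molecules at ωB97M-V/def2-TZVP//B3LYP-D3(BJ)/def2-SVP in the gas phase proved 2.1 kcal/mol too high.

Other levels can be applied to the structures already in hand. Set side by side, with the saddle point and the minima on both sides kept as optimised at B3LYP-D3(BJ)/def2-SVP, the barrier in electronic energy above the separated molecules in the gas phase comes to 8.8 kcal/mol at B3LYP-D3(BJ)/def2-SVP, 17.8 kcal/mol at B3LYP/6-31G(d), 8.1 kcal/mol at B3LYP-D3(BJ)/6-31G(d), 7.9 kcal/mol at PBE0-D3(BJ)/def2-SVP and 14.9 kcal/mol at ωB97M-V/def2-TZVP. Taking the first comparison, from B3LYP-D3(BJ)/def2-SVP to B3LYP/6-31G(d)//B3LYP-D3(BJ)/def2-SVP the barrier, counted from the separated molecules, rises by 9.0 kcal/mol; both barriers are in electronic energy in the gas phase. Next, from B3LYP-D3(BJ)/def2-SVP to B3LYP-D3(BJ)/6-31G(d)//B3LYP-D3(BJ)/def2-SVP the barrier, counted from the separated molecules, moves by 0.7 kcal/mol: the two values count as about the same; both barriers are in electronic energy in the gas phase. Finally, from B3LYP-D3(BJ)/def2-SVP to PBE0-D3(BJ)/def2-SVP//B3LYP-D3(BJ)/def2-SVP the barrier, counted from the separated molecules, moves by 0.9 kcal/mol: the two values count as about the same; both barriers are in electronic energy in the gas phase.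

The step leads to the ring. The path ends with a -41.4 kcal/mol reaction energy at ωB97M-V/def2-TZVP//B3LYP-D3(BJ)/def2-SVP in the gas phase, in electronic energy, between the minima at the two ends of the path. The geometry's own level yields a -36.6 kcal/mol reaction energy at B3LYP-D3(BJ)/def2-SVP in the gas phase, in electronic energy, between the minima at the two ends of the path. The calculation also has a -49.3 kcal/mol reaction energy at ωB97M-V/def2-TZVP//B3LYP-D3(BJ)/def2-SVP in the gas phase, in electronic energy, between the separate, relaxed molecules of the two sides. The blind forecast of -44.0 kcal/mol for the reaction energy in electronic energy between the separate, relaxed molecules of the two sides at ωB97M-V/def2-TZVP//B3LYP-D3(BJ)/def2-SVP in the gas phase proved 5.3 kcal/mol too high.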